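`[CH2:8]=[O+:5][O-:1].Cc1ccc([CH:2]=[CH2:6])cc1`

What happens to the addition of `C=[O+][O-]` across an alkene when the group on C2 is 4-methylphenyl in one member and tert-butyl in the other?

The 4-methylphenyl member is drawn as `[CH2:8]=[O+:5][O-:1].Cc1ccc([CH:2]=[CH2:6])cc1>>Cc1ccc([C@@H:2]2[CH2:8][O:5][O:1][CH2:6]2)cc1`. The tert-butyl member has `[CH2:6]=[CH:2]C(C)(C)C` as its alkene and differs in that group alone. The varied group stands directly on C2, an atom that takes up a new bond, while C6 carries only hydrogens. C8-C2 forms and O1-C6 forms. C8-O5 drops to a single bond and C2-C6 drops to a single bond. The product `Cc1ccc(C2COOC2)cc1` holds a five-membered ring with two neighbouring oxygens.

The forecaster reasoned that positive charge would build up on C2 at the transition state. It expected the 4-methylphenyl ring to spread that charge by conjugation, with the ring's methyl group adding a small push. A tert-butyl group should help C2 only by weak inductive donation, and it would stand in the way where C8 must arrive. The forecaster expected the 4-methylphenyl member to have the lower barrier, with conjugation as the main part of the gap and the tert-butyl group's obstruction as the smaller part.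

The level is ωB97M-V/def2-TZVP//B3LYP-D3(BJ)/def2-SVP in the gas phase and the energies are given in electronic energy, unless something else is named; a barrier is counted from the separated molecules. On the order of the two members, the blind forecast that the 4-methylphenyl member would have the lower barrier holds: the barrier in electronic energy above the separated molecules at ωB97M-V/def2-TZVP//B3LYP-D3(BJ)/def2-SVP in the gas phase for the tert-butyl member, -0.2 kcal/mol, is higher than that for the 4-methylphenyl member, -3.8 kcal/mol. The blind forecast of 4.0 kcal/mol for the gap by which the 4-methylphenyl member would lie below the other, both barriers taken in electronic energy above the separated molecules at ωB97M-V/def2-TZVP//B3LYP-D3(BJ)/def2-SVP in the gas phase, came out 0.4 kcal/mol too large, which counts as a hit. In the calculation, the barrier in electronic energy above the separated molecules at ωB97M-V/def2-TZVP//B3LYP-D3(BJ)/def2-SVP in the gas phase of the 4-methylphenyl member lies 3.6 kcal/mol below that of the tert-butyl member.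

How far has C8-C2 come at each transition state, at the carbon that bears the varied group, and how far has O1-C6 come? Charges are IAO charges and bond orders are Wiberg bond orders in the IAO basis, at B3LYP-D3(BJ)/def2-SVP. C8-C2 and O1-C6 are about equally far along at the transition state of the tert-butyl member, and O1-C6 and C8-C2 are about equally far along at the transition state of the 4-methylphenyl member. On the position along the path, the transition state is early in both members. Beyond these two bonds, the two members are about the same in the mean share of their change in bond order that the two forming bonds have made, the charge on C8, the charge on O1, the charge on C2, the charge on C6 and the synchronicity, all at the transition state.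

Where does the step end? The reaction energy in electronic energy between the separate, relaxed molecules of the two sides at ωB97M-V/def2-TZVP//B3LYP-D3(BJ)/def2-SVP in the gas phase for the tert-butyl member, -70.0 kcal/mol, and that for the 4-methylphenyl member, -69.0 kcal/mol, are about the same.

The level used for the geometries has its own pair of barriers: the barrier in electronic energy above the separated molecules at B3LYP-D3(BJ)/def2-SVP in the gas phase for the tert-butyl member, -3.7 kcal/mol, is higher than that for the 4-methylphenyl member, -6.7 kcal/mol.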